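The two reactions are best compared from their structures as drawn. The ethoxy member is `c1ccc([C:4]#[N+:9][CH2-:1])cc1.CCOC[C:2]#[CH:7]>>CCOC[C:2]1=[CH:7][C:4](c2ccccc2)=[N:9][CH2:1]1`, and the methoxymethyl member is `c1ccc([C:4]#[N+:9][CH2-:1])cc1.COCC[C:2]#[CH:7]>>COCC[C:2]1=[CH:7][C:4](c2ccccc2)=[N:9][CH2:1]1`. Both start from the same molecule, `[CH2-:1][N+:9]#[C:4]c1ccccc1`, in which C1 carries the formal negative charge, N9 the formal positive charge, and C4 the phenyl ring. Each partner is a terminal alkyne, with hydrogen on C7 and the ether chain on C2. In `[CH:7]#[C:2]COCC` one methylene stands between C2 and the oxygen, and in `[CH:7]#[C:2]CCOC` two methylene groups stand there. Neither oxygen is bonded to a reacting atom. A methylene stands next to C2 in both members, and the change begins one atom beyond it. Two bonds form, C4-C7 and C1-C2, closing the five-membered ring of `CCOCC1=CC(c2ccccc2)=NC1`.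

The forecaster reasoned that an oxygen closer to the triple bond would withdraw electron density through the carbon framework, which would lower the acceptor orbital of the alkyne and polarize C2 toward C1. The forecaster expected that effect to die off with each added methylene; it reasoned that the chain with two methylene groups would behave nearly like a plain alkyl alkyne. The forecaster pictured the oxygen of the ethoxy member close to N9, and it expected a small electrostatic stabilization of the transition state from that contact. The forecaster concluded that the ethoxy member would have the lower barrier, and it judged how wide the gap would be from these effects.

Unless something else is named, an energy here is an electronic energy at ωB97M-V/def2-TZVP on geometries from B3LYP-D3(BJ)/def2-SVP in the gas phase, and a barrier is counted from the separated molecules. On the ordering of the pair, the blind forecast that the ethoxy member would have the lower barrier holds: the barrier in electronic energy above the separated molecules at ωB97M-V/def2-TZVP//B3LYP-D3(BJ)/def2-SVP in the gas phase for the methoxymethyl member, 11.4 kcal/mol, is higher than that for the ethoxy member, 8.2 kcal/mol. The blind forecast of 1.2 kcal/mol for the gap by which the ethoxy member would lie below the other, both barriers taken in electronic energy above the separated molecules at ωB97M-V/def2-TZVP//B3LYP-D3(BJ)/def2-SVP in the gas phase, came out 2.0 kcal/mol too small, which counts as a hit. For this one change in the chain, the barrier in electronic energy above the separated molecules at ωB97M-V/def2-TZVP//B3LYP-D3(BJ)/def2-SVP in the gas phase of the ethoxy member lies 3.2 kcal/mol below that of the methoxymethyl member.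

The changed chain stands on C2. The bond to ask about now is C1-C2, and then C4-C7. By bond order is meant the Wiberg bond order in the IAO basis, at B3LYP-D3(BJ)/def2-SVP. In the calculation, C1-C2 and C4-C7 are about equally far along at the transition state of the methoxymethyl member. Across the pair, the transition state is early in both members. Set side by side, the two members are about the same in the mean share of their change in bond order that the two forming bonds have made, the share of its change in bond order that C4-C7 has made, the share of its change in bond order that C1-C2 has made and the synchronicity, all at the transition state.

At the product end of the step, the reaction energy in electronic energy between the separate, relaxed molecules of the two sides at ωB97M-V/def2-TZVP//B3LYP-D3(BJ)/def2-SVP in the gas phase for the ethoxy member, -98.0 kcal/mol, is lower than that for the methoxymethyl member, -96.6 kcal/mol. For the level of the geometries, the barrier in electronic energy above the separated molecules at B3LYP-D3(BJ)/def2-SVP in the gas phase for the methoxymethyl member, 8.1 kcal/mol, is higher than that for the ethoxy member, 5.1 kcal/mol.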